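Two groups swapping places across one carbon-carbon bond: that was the forecaster's first thought, and I start there too. I draw the reactant, `C[O:9][C@H:2](C)[C@@H:5](C)[NH:6]N`. The methoxy oxygen O9 sits on C2. The hydrazino nitrogen N6 sits on C5. C2 and C5 are joined to each other, and each carries a methyl group. Then I draw the product, `C[O:9][C@@H:5](C)[C@H:2](C)[NH:6]N`. Now O9 sits on C5 and N6 sits on C2. I list the changes. C2-O9 breaks. C5-N6 breaks. C2-N6 forms. C5-O9 forms. Two bonds break and two bonds form, and the reacting atoms C2, C5, N6 and O9 make a ring of four atoms.

I follow the forecaster through its argument before I look at any number. The forecaster pictured a bridged arrangement with both migrating atoms above the middle of the carbon-carbon bond. It reasoned that each of them would be partly bonded to both carbons at once. The forecaster thought that no group on the skeleton could take up the positive character that would develop on the carbons. The forecaster argued that the two ends of the path would lie at essentially the same energy, since only the places of the two substituents differ. From that near symmetry it expected a central transition state. The forecaster judged that four partial bonds in such a tight array should overlap poorly, so the barrier should be very large. For the oxygen, the forecaster reasoned that both of its partial bonds would be stretched beyond a normal carbon-oxygen bond. It expected the two to be nearly equal, with the breaking one guessed marginally shorter.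

That is the forecast. Now I go through the calculated path, one question at a time.

I take the geometry first, and I begin with the oxygen. I need a reference for the bond that it gives up. The optimised reactant has a C2-O9 distance of 1.42 Å at the reactant end of the path. At the saddle point I find a C2-O9 distance of 2.39 Å at the transition state. On this breaking bond: the forecast of 1.96 Å for C2-O9 is 0.43 Å shorter than the calculated value.

Next I ask where the oxygen stands relative to its new carbon. The same structure has a C5-O9 distance of 2.39 Å. The forecast of 1.98 Å for C5-O9 is 0.41 Å shorter than the calculated value. I set the two oxygen distances side by side: C5-O9 at the transition state, 2.39 Å, and C2-O9, 2.39 Å, are about the same.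

The nitrogen comes next. I commit to reading both of its bonds at the saddle point. The computed structure shows a C2-N6 distance of 1.60 Å at the transition state and a C5-N6 distance of 1.60 Å.

Lengths alone do not tell me how much bonding remains. I turn to bond orders, with one convention stated: charges are IAO charges and bond orders are Wiberg bond orders in the IAO basis, at B3LYP-D3(BJ)/def2-SVP. For the two forming bonds, the bond order of C5-O9 at the transition state, 0.08, is smaller than that of C2-N6, 0.74. For the two breaking bonds, the bond order of C2-O9 at the transition state, 0.08, is smaller than that of C5-N6, 0.74. I also check the oxygen's charge. The reactant has O9 with a charge of -0.39 e at the reactant end of the path, and the saddle point has O9 with a charge of -0.77 e at the transition state.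

How far along the path does the saddle point lie? I look at each bond's progress. On the oxygen side, C2-O9 has made 94% of its change in bond order, while C5-O9 has made 6% of its change in bond order. On the nitrogen side, C2-N6 has made 74% of its change in bond order, and C5-N6 has made 26% of its change in bond order. Then I take the mean: on average the four forming and breaking bonds stand at 50% of their change in bond order. As to the position of the saddle point, the blind forecast that the transition state would be central holds: the saddle point is central.

Only the height is left. I fix the convention before any energy: barriers are counted from the minimum at the reactant end of the path; unless something else is named they are given in electronic energy, in the gas phase, at ωB97M-V/def2-TZVP//B3LYP-D3(BJ)/def2-SVP. I check the two ends of the path, and the calculation gives a 0.0 kcal/mol reaction energy in electronic energy between the minima at the two ends of the path at ωB97M-V/def2-TZVP//B3LYP-D3(BJ)/def2-SVP in the gas phase. I look at two other functionals on the same geometries. One yields a barrier of 80.5 kcal/mol in electronic energy above the minimum at the reactant end of the path at B3LYP-D3(BJ)/def2-SVP in the gas phase. Another yields a barrier of 81.3 kcal/mol in electronic energy above the minimum at the reactant end of the path at M06-2X/def2-TZVP//B3LYP-D3(BJ)/def2-SVP in the gas phase. The third climb comes out as a barrier of 80.1 kcal/mol in electronic energy above the minimum at the reactant end of the path at ωB97M-V/def2-TZVP//B3LYP-D3(BJ)/def2-SVP in the gas phase. For the height of the climb, the blind forecast of 60.0 kcal/mol for the barrier in electronic energy above the minimum at the reactant end of the path at ωB97M-V/def2-TZVP//B3LYP-D3(BJ)/def2-SVP in the gas phase lies 20.1 kcal/mol under the calculated value.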